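Two bonds have to break in `CN(C)C(=O)[C@@H:1]1[CH2:5][CH2:8][C:6]1=O>>CN(C)C(=O)[CH:1]=[C:6]=O.[CH2:5]=[CH2:8]`: C1-C5 and C8-C6. Between atoms that were not already bonded, nothing has to be made at all. The starting material is a cyclobutanone, a ring of four carbons. C1 carries one hydrogen and the dimethylamide group, C5 and C8 are plain methylene carbons, and C6 is the ring ketone carbon with its oxygen. Walk round the ring and you meet C1, C5, C8, C6, then C1 again. C1-C5 and C8-C6 therefore sit on opposite sides of the ring as drawn and share no atom. C1-C5 joins the carbon with the amide to a methylene carbon, while C8-C6 joins the other methylene carbon to the ketone carbon. Each of the four ring carbons loses one ring neighbour and keeps the other. C1-C6 rises to a double bond, and C5-C8 rises to a double bond. One fragment is ethylene, `[CH2:5]=[CH2:8]`, made of C5 and C8. The other is the ketene `CN(C)C(=O)[CH:1]=[C:6]=O`, in which C6 is double-bonded to both C1 and its oxygen. C5 and C8 keep two hydrogens each and C1 keeps its single hydrogen, so no hydrogen moves. None of the bonds inside the dimethylamide group changes. C1 is a stereocentre in the cyclobutanone, and in the ketene it has three neighbours and the stereocentre is gone. Read from right to left, the arrow is a ketene adding to an alkene to close a cyclobutanone; here it runs the other way, as a ring splitting. One molecule goes in, two come out, and two ring bonds have to be paid for: how high is the pass?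

Each number in a solvent rests on single points at the gas-phase geometries, in electronic energy at B3LYP-D3(BJ)/def2-SVP, and is set against the gas phase; the barrier is counted from the minimum at the reactant end of the path; up to 0.5 kcal/mol counts as about the same. For this ring splitting the calculation gives a barrier of 50.8 kcal/mol in the gas phase. For acetonitrile, the conductor-like model lowers the barrier by 1.8 kcal/mol; SMD lowers it by 0.9 kcal/mol. The dimethylamide group stands on C1, one of the two ring carbons that end up in the ketene. For toluene, the conductor-like model lowers the barrier by 1.0 kcal/mol; SMD leaves it unchanged to the tenth of a kcal/mol: the second counts as about the same as in the gas phase. In the conductor-like model the barrier comes out 0.8 kcal/mol lower in acetonitrile than in toluene. Charges are IAO charges. The labelled atoms are the four ring carbons as drawn, C1, C5, C8 and C6: C1-C5 and C8-C6 break, and C1-C6 and C5-C8 each rise to a double bond. Signs aside, the labelled atoms bear about as much charge at the transition state as at the reactant end of the path. Of every 100 steps computed alike whose labelled atoms bear about as much charge, signs aside, at the transition state, acetonitrile in the conductor-like model lowers the barrier in 51, leaves it about the same in 33 and raises it in 16: this step is one of the 51 with the lower barrier; in SMD acetonitrile lowers this step's barrier.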